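`[Rh+2:2]<-1<-2<-3<-4(<-[c]5([c]4([c]1([c]3(C)[c-]25C)C)C)C)(<-[n:5]1ccccc1-c1[cH:4]c(cc(n1)-c1cccnc1)OC)[O:1]C(C)=[O:3]`

Both sides of this step keep the ring of carbons with its methyl groups on Rh2, keep N5 of the pyridine on Rh2, and keep the methoxy group and the outer pyridine ring on the middle ring that carries C4. The step reads `[Rh+2:2]<-1<-2<-3<-4(<-[c]5([c]4([c]1([c]3(C)[c-]25C)C)C)C)(<-[n:5]1ccccc1-c1[cH:4]c(cc(n1)-c1cccnc1)OC)[O:1]C(C)=[O:3]>>[Rh+2:2]<-1<-2<-3<-45(<-[c]6([c]1([c]4([c]3([c-]26C)C)C)C)C)(<-[n:5]1c(cccc1)-c1[c:4]5c(cc(n1)-c1cccnc1)OC)<-[O:1]=C(C)[OH:3]`

In kind, the step is a metalation of an aromatic carbon by rhodium, with the proton passed to a bound carboxylate. The ligands of Rh2 at the start include pentamethylcyclopentadienyl and acetate. The source of both energies and geometries is a neural network potential, OrbMol v2. In the drawing Rh2-C4 and H4-O3 form while C4-H4 breaks. The end form closes a ring through Rh2, N5 and C4, and the acetic acid formed stays on Rh2 through O1. At the start C4 is within reach of Rh2, a contact that is not drawn. The whole bears one positive charge, with no counterion. The barrier is counted from the form with one free carboxylate arm, not from the chelate.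

The forecaster saw the drawing, the type of step and a note on the start, and no number. The forecaster reasoned that the acetate already hung by O1 alone, with O3 near H4, so the cost of opening a chelate had been paid and the barrier from this minimum should be small. It judged the cationic rhodium centre electrophilic enough to acidify H4 and took O3 for a good internal base, and it pictured a transition state with the metal-carbon bond largely formed and the proton roughly shared. It reckoned that the electron-poor pyridine ring helped deprotonation, while the methoxy group beside C4 pressed on the methylated ring and added a little strain. For the end it weighed a new chelate and a strong metal-aryl bond against acetic acid held by its carbonyl oxygen O1, a weaker donor than acetate, and settled on a modestly downhill step.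

The calculation starts with the new metal-carbon contact. Rh2-C4 is 2.49 Å in the reactant form, 2.19 Å in the transition structure and 2.05 Å in the product form. On Rh2-C4 in the transition state the forecaster gave 2.20 Å, which is 0.01 Å too long. The proton's path comes next. C4-H4 is 1.09 Å in the reactant form and 1.29 Å at the saddle point. For C4-H4 in the transition state the guess stood at 1.32 Å, 0.03 Å too long. H4-O3 runs from 1.35 Å at the saddle point to 0.99 Å in the product form, and at the saddle point the angle C4-H4-O3 comes to 171°. On the acetate side, Rh2-O1 runs from 2.05 Å through 2.10 Å at the saddle to 2.17 Å, while Rh2-N5 is 2.11 Å in the reactant form, 2.10 Å at the saddle point and 2.10 Å in the product form. At the saddle point the angle N5-Rh2-C4 is 77°, in the product form 78°, and the angle O1-Rh2-C4 is 99° at the transition state.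

OrbMol v2 approximates ωB97M-V/def2-TZVPD, and a small network trained at that level on like steps corrected its electronic energies. Zero-point energy is not part of the electronic energies, while a hydrogen moves in this step. The scale is gas-phase electronic energy, from the starting minimum. The step makes a climb of 5.4 kcal/mol to the saddle point. The barrier belongs to a single starting conformer. For the barrier the guess was 9.0 kcal/mol, 3.6 kcal/mol too high. The end lies 9.3 kcal/mol below the start, which leaves a barrier of 14.7 kcal/mol for the way back. The forecast of -5.0 kcal/mol for end minus start turned out 4.3 kcal/mol too high. Just this one step of the cycle was computed.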